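How high is the barrier when the acetyl group hops across this molecule, and how far does that number differ from one level of theory to another?

Let us begin with the drawing: `C[C:7](=O)[C@H:2](N)/[C:6](C)=[CH:8]/N>>C[C:7](=O)[C@H:8](N)/[C:6](C)=[CH:2]\N`. C2 carries an amino group, a hydrogen and the acetyl group, whose carbonyl carbon is C7. Its neighbour C6 carries a methyl group and is double-bonded to C8, and C8 carries a hydrogen and another amino group. Compare the two sides and you can name every change. The C7-C8 bond forms and the C2-C7 bond breaks, which moves the acetyl group from C2 to C8. C2-C6 rises to a double bond, and C6-C8 drops to a single bond.

At the saddle point the reacting atoms form a ring of four atoms. That saddle point and the minima on both sides were optimised at B3LYP-D3(BJ)/def2-SVP, in the gas phase; every other level we meet is a single point on those geometries.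

So two questions are open. How high does the saddle point stand above the reactant end, and how do the two ends of the path compare? And what does each level give for these structures?

For everything that comes next, the level is B3LYP-D3(BJ)/def2-SVP in the gas phase and the energies are given in electronic energy, unless something else is named; a barrier is counted from the minimum at the reactant end of the path. For this step the calculation finds a barrier in electronic energy above the minimum at the reactant end of the path at B3LYP-D3(BJ)/def2-SVP in the gas phase that comes to 57.6 kcal/mol. Alongside it stands a reaction energy of -0.2 kcal/mol in electronic energy between the minima at the two ends of the path at B3LYP-D3(BJ)/def2-SVP in the gas phase.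

Now take those geometries and drop the dispersion term. That single point yields a barrier in electronic energy above the minimum at the reactant end of the path at B3LYP/def2-SVP//B3LYP-D3(BJ)/def2-SVP in the gas phase that comes to 58.9 kcal/mol. It also yields a reaction energy of 0.3 kcal/mol in electronic energy between the minima at the two ends of the path at B3LYP/def2-SVP//B3LYP-D3(BJ)/def2-SVP in the gas phase. At B3LYP-D3(BJ)/def2-SVP, in electronic energy, the D3(BJ) dispersion term lowers the barrier, counted from the minimum at the reactant end of the path, by 1.3 kcal/mol.

One more single point on the same geometries remains. Here the step has a barrier in electronic energy above the minimum at the reactant end of the path at M06-2X/def2-TZVP//B3LYP-D3(BJ)/def2-SVP in the gas phase that comes to 63.5 kcal/mol. The two ends come out with a reaction energy of 0.0 kcal/mol in electronic energy between the minima at the two ends of the path at M06-2X/def2-TZVP//B3LYP-D3(BJ)/def2-SVP in the gas phase. Going from B3LYP-D3(BJ)/def2-SVP to M06-2X/def2-TZVP//B3LYP-D3(BJ)/def2-SVP, in electronic energy in the gas phase, raises the barrier, counted from the minimum at the reactant end of the path, by 5.9 kcal/mol.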